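`C[O:3][C:5](=[O:8])[C:2](C)=[C:1](O)O`

Take C1-O3 and C5-O3 in `C[O:3][C:5](=[O:8])[C:2](C)=[C:1](O)O>>C[O:3][C:1](O)(O)[C:2](C)=[C:5]=[O:8]`: which of the two has to be made, and which has to be broken? A class here gathers steps in which the same bonds change; in this step a carbon-oxygen bond forms, a carbon-oxygen bond breaks, a carbon-carbon single bond becomes a double bond and a carbon-carbon double bond becomes a single bond; its fellow members are steps that start from one molecule, from two public data sets, recomputed here. Of a structure only the changing bonds, and which of them have an atom in common, decide on membership; 10 non-hydrogen atoms is the largest member's size. C1-O3 is the bond you have to make, and C5-O3 is the bond you have to break. What are you looking at on the left? The reactant is a single molecule, a methyl ester: O3 carries the methyl group and is joined to C5, and C5 also carries O8 through a double bond. C5 is attached to C2, and C2 bears a methyl group of its own. C2 is joined to C1 by a double bond, and C1 bears two hydroxyl groups. What happens to the carbon skeleton? C1-C2 drops to a single bond, and C5-C2 rises to a double bond. Which atoms make up the reacting ring? At the saddle point C1, C2, C5 and O3 form a ring of four atoms, and O8 lies outside it. And what do you have on the right? A ketene: C5 now has C2 and O8 as its neighbours, and C1 is a saturated carbon bearing the methoxy group beside its two hydroxyl groups. Barriers from the minimum at the reactant end of the path, in electronic energy, in the gas phase, on geometries optimised at B3LYP-D3(BJ)/def2-SVP. From M06-2X/def2-TZVP to ωB97M-V/def2-TZVP this step's barrier goes from 65.6 kcal/mol to 62.2 kcal/mol: by -3.4 kcal/mol. Of its class 302 steps are computed alike: for them that move has a median of -3.6 kcal/mol, and eight of ten lie between -4.7 kcal/mol and -2.9 kcal/mol: this step lies inside that span. The rule to carry over to a next step of this class computed alike: barrier at M06-2X/def2-TZVP plus the class's median gives the barrier at ωB97M-V/def2-TZVP, within 1.1 kcal/mol for eight of ten or more of the steps counted. With nothing added this step's barriers at M06-2X/def2-TZVP and at ωB97M-V/def2-TZVP lie 3.4 kcal/mol apart; the class's median added gives a sum of 62.0 kcal/mol, 0.2 kcal/mol away: within the allowance. This step is one of the 302 steps counted.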